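`C=C/[CH:8]=[N+:6](\C)[CH2-:1].C[Se][CH:5]=[CH2:7]`

Which bonds have to be made, and which given up, when C8, C7, C1 and C5 react in `C=C/[CH:8]=[N+:6](\C)[CH2-:1].C[Se][CH:5]=[CH2:7]>>C=C[C@H:8]1[N:6](C)[CH2:1][C@@H:5]([Se]C)[CH2:7]1`?

As drawn, from left to right, this step is a 1,3-dipolar cycloaddition of an azomethine ylide to an alkene.

Two bonds have to be made: C8-C7 and C1-C5. Take the azomethine ylide `C=C/[CH:8]=[N+:6](/[CH2-:1])C` to begin with. Its three-atom core runs through C8, N6 and C1, with a double bond between C8 and N6, a formal positive charge on N6 and a formal negative charge on C1. C1 is a methylene end. C8 carries a vinyl group and one hydrogen, and N6 carries a methyl group. The alkene `[CH2:7]=[CH:5][Se]C` is a two-carbon unit: C5 carries the methylseleno group and one hydrogen, and C7 is a methylene end.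

The new bond C8-C7 joins the carbon bearing the vinyl group to the methylene end of the alkene. The new bond C1-C5 joins the methylene end of the ylide to the carbon bearing the methylseleno group. No bond is lost outright: C8-N6 drops to a single bond, and C7-C5 drops to a single bond. The product `C=C[C@@H:8]1[CH2:7][C@H:5]([Se]C)[CH2:1][N:6]1C` is one molecule with a five-membered ring of N6, C1, C5, C7 and C8, and it carries no formal charges. C8 and C5 are its two stereocentres, each drawn with a defined configuration.

Throughout this class two molecules become one; energies, geometries and harmonic frequencies alike come from B3LYP-D3(BJ)/def2-SVP, gas phase; a reaction energy here is the product side's energy less the reactant side's, taken between the separate, relaxed molecules of the two sides; 298.15 K, every species an ideal gas at 1 atm. This step's reaction energy is -61.1 kcal/mol in electronic energy and -43.0 kcal/mol in free energy: a correction of +18.1 kcal/mol. +14.0 kcal/mol is the entropy term by itself: two freely moving molecules have become one, which trades translation and rotation for vibration; zero-point energy and thermal enthalpy make up the other +4.1 kcal/mol of the correction. Leaving the class aside and counting all 22,021 computed steps in which two molecules become one, none larger than 28 non-hydrogen atoms, the median of the corrections is +18.1 kcal/mol and four in five fall between +16.1 kcal/mol and +19.7 kcal/mol; so a step of no known class is estimated by its electronic reaction energy plus 18.1 kcal/mol, with 2.0 kcal/mol as the margin. The margin is too narrow for some kinds of joining, though, whose correction is only about 15 kcal/mol. In this one class 449 steps are counted: median correction +18.7 kcal/mol, four fifths of them between +17.6 kcal/mol and +19.7 kcal/mol; the step told here stands inside that range. The finer rule puts the reaction energy in free energy of a further step of the class at its electronic reaction energy plus 18.7 kcal/mol, margin 1.1 kcal/mol (how far that range reaches from its median); a margin here is on the correction alone, not on the reaction energy's own accuracy. For this step the coarser estimate, -43.0 kcal/mol, meets the computed value to the tenth. The class's rule yields -61.1 kcal/mol plus 18.7 kcal/mol, that is -42.4 kcal/mol, and leaves 0.6 kcal/mol to the computed -43.0 kcal/mol: inside the class's margin of 1.1 kcal/mol; the nearer estimate is the coarser one. On the same geometries the more reliable ωB97M-V/def2-TZVP gives this step an electronic reaction energy of -69.5 kcal/mol.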